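`CC(=O)/[CH:2]=[N+:7](/C)[O-:6].c1coc([C:8]#[CH:3])n1`

One change, and it sits on C8. In one reaction C8 carries an oxazol-2-yl group, in the other a cyanomethyl group. Everything else is alike. I write both down. The oxazol-2-yl member is `CC(=O)/[CH:2]=[N+:7](/C)[O-:6].c1coc([C:8]#[CH:3])n1>>CC(=O)[C@@H:2]1[N:7](C)[O:6][C:8](c2ncco2)=[CH:3]1`, and the cyanomethyl member is `CC(=O)/[CH:2]=[N+:7](/C)[O-:6].N#CC[C:8]#[CH:3]>>CC(=O)[C@@H:2]1[N:7](C)[O:6][C:8](CC#N)=[CH:3]1`.

I read the drawings. C2 is double-bonded to N7, N7 carries O6, and C8 is triple-bonded to C3. Two bonds form, C2-C3 and O6-C8, and a five-membered ring closes. C2-N7 drops to a single bond, and C3-C8 drops to a double bond. The formal charges on N7 and O6 are gone in the product. The varied group stands on an atom that gains a bond: C8 is the carbon that O6 attaches to. C3 is its neighbour, and it carries only a hydrogen.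

That gives me my questions. What does the swap do to the barrier? How far has each new bond come at the transition state? Where does each step end? What charge sits on the two alkyne carbons?

The barrier comes first. What follows is electronic energy at ωB97M-V/def2-TZVP on geometries from B3LYP-D3(BJ)/def2-SVP in the gas phase, with each barrier counted from the separated molecules, wherever nothing else is named. In the calculation, going from the oxazol-2-yl member to the cyanomethyl member lowers the barrier in electronic energy above the separated molecules at ωB97M-V/def2-TZVP//B3LYP-D3(BJ)/def2-SVP in the gas phase by 1.6 kcal/mol, from 10.7 kcal/mol to 9.1 kcal/mol.

Now I look at each transition state. By bond order is meant the Wiberg bond order in the IAO basis, by charge the IAO charge, at B3LYP-D3(BJ)/def2-SVP. I start with O6-C8, the bond that closes on the carbon I changed. For that bond, the share of its change in bond order that O6-C8 has made at the transition state of the oxazol-2-yl member, 24%, is smaller than that at the transition state of the cyanomethyl member, 31%. Next comes the other new bond: the share of its change in bond order that C2-C3 has made at the transition state of the cyanomethyl member, 34%, is smaller than that at the transition state of the oxazol-2-yl member, 41%. Which of the two has come further in the oxazol-2-yl member? At the transition state of the oxazol-2-yl member, C2-C3 is further along than O6-C8. Where do the two saddle points stand on the path? The transition state is early in both members.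

I jump to the far end of the path. Where does each reaction finish? The reaction energy in electronic energy between the separate, relaxed molecules of the two sides at ωB97M-V/def2-TZVP//B3LYP-D3(BJ)/def2-SVP in the gas phase for the oxazol-2-yl member, -51.9 kcal/mol, is higher than that for the cyanomethyl member, -53.3 kcal/mol.

I take a second look at the two barriers. The oxazol-2-yl member has a barrier of 6.7 kcal/mol in electronic energy above the separated molecules at B3LYP-D3(BJ)/def2-SVP in the gas phase for the oxazol-2-yl member. The cyanomethyl member has a barrier of 5.7 kcal/mol in electronic energy above the separated molecules at B3LYP-D3(BJ)/def2-SVP in the gas phase for the cyanomethyl member.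

Charges are what remain. I begin with the atoms of the other molecule. The two members are about the same in the charge on C2 and the charge on O6, all at the transition state. I turn to the carbon that bears the varied group: the charge on C8 at the transition state of the oxazol-2-yl member, -0.01 e, is more negative than that at the transition state of the cyanomethyl member, 0.03 e. Its neighbour is the atom that bonds to C2: the charge on C3 at the transition state of the cyanomethyl member, -0.24 e, is more negative than that at the transition state of the oxazol-2-yl member, -0.20 e.

Does the barrier go along with the charge on C3 in this pair?

In this pair the lower barrier in electronic energy above the separated molecules at ωB97M-V/def2-TZVP//B3LYP-D3(BJ)/def2-SVP in the gas phase goes with the more negative charge on C3 at the transition state.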